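A: Start with what is drawn. The molecule is `c1ccc(O[C:9]([CH2:1][CH2:2][CH:6]=[CH2:5])=[CH2:7])cc1`. C9 carries the phenoxy oxygen, a double bond to the methylene C7 and a single bond to the methylene C1. C1 is joined to C2, C2 to C6, and C6 has a double bond to the terminal methylene C5.

B: And the product?

A: It is `c1ccc(O[C:9](=[CH2:1])[CH2:7][CH2:5][CH:6]=[CH2:2])cc1`, the same compound with the labels moved round. C5-C7 forms and C2-C1 breaks. C1-C9 and C6-C2 each rise to a double bond. C9-C7 and C5-C6 each drop to a single bond. The reacting atoms form a ring of six atoms at the transition state, in a chair shape.

B: The phenoxy group sits on C9, which takes no part in either of the two sigma bonds. What would one make of that from the structures alone?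

A: The forecaster reasoned that the oxygen on C9 would steady a compact arrangement of the six atoms. It reasoned that radical or cationic character would gather at C9 and C6 in such an arrangement, and that the oxygen lone pair would spread it at C9. It therefore expected C5-C7 to change before C2-C1.

B: Would that mean an intermediate?

A: The forecaster expected none, with the path running in one stage. Since both ends are the same compound, it expected the transition state to be central. It also expected the oxygen to bring the barrier below that of an unsubstituted diene.

B: Then walk along the path. What conventions apply?

A: For the energies, unless something else is named, an energy here is an electronic energy at B3LYP-D3(BJ)/def2-SVP in the gas phase, and a barrier is counted from the minimum at the reactant end of the path. As for the bonds, the bond orders are of Wiberg's kind, in the IAO basis.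

B: Where do the two sigma bonds stand near the reactant end of the stretch?

A: Look at the gap between the two terminal methylenes and at the link between C1 and C2: at 4% of the stretch of the path in which the bonds change the electronic energy at B3LYP-D3(BJ)/def2-SVP in the gas phase is 11.9 kcal/mol above the minimum at the reactant end of the path, with C5-C7 at 2.54 Å (bond order 0.07), C2-C1 at 1.59 Å (0.93).

B: Now the same two distances near the product end.

A: There, at 96% of that stretch the energy is 12.4 kcal/mol, with C5-C7 at 1.59 Å (bond order 0.94), C2-C1 at 2.54 Å (0.07).

B: What of the top of the profile?

A: The saddle point stands behind a barrier of 32.4 kcal/mol in electronic energy above the minimum at the reactant end of the path at B3LYP-D3(BJ)/def2-SVP in the gas phase. A single-point energy on the same geometry yields a barrier of 37.4 kcal/mol in electronic energy above the minimum at the reactant end of the path at ωB97M-V/def2-TZVP//B3LYP-D3(BJ)/def2-SVP in the gas phase.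

B: And the forecast height?

A: The blind forecast of 29.0 kcal/mol for the barrier in electronic energy above the minimum at the reactant end of the path at B3LYP-D3(BJ)/def2-SVP in the gas phase came out 3.4 kcal/mol too low.

B: How many stages does the profile show?

A: On the course of the path, the blind forecast that the path would run in one stage holds: the path runs in one stage.

B: Where does the saddle point lie?

A: Concerning its place, the forecast that the transition state would be central holds: judged by how far the bond changes have come, the transition state is central.

B: That leaves the sequence of the two sigma bonds.

A: As to sequence: the forecast that C5-C7 would change before C2-C1 along the path stays open: the calculation does not settle it.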